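As drawn, the first reactant `COC(=O)C[N+:7](=[CH2:4])[O-:2]` carries a formal positive charge on N7 and a formal negative charge on O2. Its carbon end C4 is an unsubstituted methylene, and N7 bears a methylene group that leads to a methyl ester. The second reactant `NC(=O)[CH:8]=[CH2:1]` is an alkene in which C8 holds a primary amide group and C1 is a methylene end. In the product `COC(=O)C[N:7]1[CH2:4][C@H:8](C(N)=O)[CH2:1][O:2]1` the bonds C4-C8 and O2-C1 are new bonds, C4-N7 drops to a single bond and C8-C1 drops to a single bond. A ring of five atoms results, with the amide group on the carbon next to C4.

The forecaster reasoned that an unsubstituted nitrone carbon should leave the forming carbon-carbon bond easy to reach. It reasoned that the amide carbonyl should bring the empty orbital of the alkene closer to the filled orbital of the nitrone, so that the climb should be on the low side for a cycloaddition of this kind. For the reaction energy the forecaster argued that two pi bonds would be exchanged for two sigma bonds, that the charge separation of the nitrone would vanish, and that the energy released should therefore be considerable.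

Any number for this saddle point, whose reacting atoms form a ring of five atoms in the endo shape, with the amide carbonyl s-cis to the reacting double bond beside it, needs a convention: the level is ωB97M-V/def2-TZVP//B3LYP-D3(BJ)/def2-SVP in the gas phase and the energies are given in electronic energy, unless something else is named; a barrier is counted from the separated molecules. Under that convention the calculation yields a barrier in electronic energy above the separated molecules at ωB97M-V/def2-TZVP//B3LYP-D3(BJ)/def2-SVP in the gas phase that comes to 4.0 kcal/mol. On the height of the saddle point, the blind forecast of 12.5 kcal/mol for the barrier in electronic energy above the separated molecules at ωB97M-V/def2-TZVP//B3LYP-D3(BJ)/def2-SVP in the gas phase was 8.5 kcal/mol too high. The product side is described by a -37.2 kcal/mol reaction energy in electronic energy between the separate, relaxed molecules of the two sides at ωB97M-V/def2-TZVP//B3LYP-D3(BJ)/def2-SVP in the gas phase. The blind forecast of -30.0 kcal/mol for the reaction energy in electronic energy between the separate, relaxed molecules of the two sides at ωB97M-V/def2-TZVP//B3LYP-D3(BJ)/def2-SVP in the gas phase was 7.2 kcal/mol too high.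

The same geometries were then evaluated with other functionals: with the saddle point and the minima on both sides kept as optimised at B3LYP-D3(BJ)/def2-SVP, the barrier in electronic energy above the separated molecules in the gas phase comes to -1.9 kcal/mol at B3LYP-D3(BJ)/def2-SVP, 4.3 kcal/mol at M06-2X/def2-TZVP, 1.4 kcal/mol at PBE0-D3(BJ)/def2-TZVP, 6.0 kcal/mol at ωB97X-D/def2-TZVP and 4.0 kcal/mol at ωB97M-V/def2-TZVP. Against the geometry's own level three shifts are available. In electronic energy in the gas phase, the change from B3LYP-D3(BJ)/def2-SVP to PBE0-D3(BJ)/def2-TZVP//B3LYP-D3(BJ)/def2-SVP raises the barrier, counted from the separated molecules, by 3.3 kcal/mol. In electronic energy in the gas phase, the change from B3LYP-D3(BJ)/def2-SVP to M06-2X/def2-TZVP//B3LYP-D3(BJ)/def2-SVP raises the barrier, counted from the separated molecules, by 6.3 kcal/mol. For the remaining functional, in electronic energy in the gas phase, the change from B3LYP-D3(BJ)/def2-SVP to ωB97X-D/def2-TZVP//B3LYP-D3(BJ)/def2-SVP raises the barrier, counted from the separated molecules, by 7.9 kcal/mol.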